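Methylthio member: `C[C:8]#[N+:9][CH2-:3].CS[C:5]#[CH:2]>>CS[C:5]1=[CH:2][C:8](C)=[N:9][CH2:3]1`. Ethoxy member: `C[C:8]#[N+:9][CH2-:3].CCO[C:5]#[CH:2]>>CCO[C:5]1=[CH:2][C:8](C)=[N:9][CH2:3]1`. The two reactions shown share their class: either one, taken from left to right as drawn, is a 1,3-dipolar cycloaddition of a nitrile ylide to an alkyne.

One thing differs between the structures: the methylthio member has a methylthio group where the ethoxy member has an ethoxy group. On the left-hand side of each stand two molecules: the nitrile ylide, with its methylene end C3 on N9 and a methyl group on C8, and the alkyne, with C5 triple-bonded to C2 and a hydrogen on C2. The right-hand side of each is one molecule, a five-membered ring with one nitrogen. Two bonds form in both members: C8-C2 and C3-C5. No bond breaks. C2-C5 drops to a double bond, and the carbon-nitrogen triple bond of the ylide is a double bond in the ring. The formal charges on N9 and C3 are gone. The changed group sits on C5 on both sides, bonded through its sulfur in the methylthio member and through its oxygen in the ethoxy member, and C5 is itself an atom whose bonds change.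

Lower means further towards the negative; at 1.0 kcal/mol or less apart, two reaction energies are too close to call; structures are not part of the comparison: reactants and products are the gas-phase ones in both media; either member's reaction energy is a difference between the separate, relaxed molecules of the two sides: right-hand side less left-hand side; what is compared throughout is the electronic reaction energy at B3LYP-D3(BJ)/def2-SVP. For the reaction energy in the gas phase the calculation returns -97.4 kcal/mol for the methylthio member and -104.1 kcal/mol for the ethoxy member; the ethoxy member's reaction energy is the lower of the two, by 6.7 kcal/mol. The reaction energies in a conductor-like polarizable continuum model of toluene are -97.1 kcal/mol (the methylthio member) and -103.7 kcal/mol (the ethoxy member); the two differ by 6.6 kcal/mol, with the ethoxy member the lower. The ethoxy member's reaction energy less the methylthio member's equals the energy of an exchange on paper, in which the ethoxy member's reaction runs forwards and the methylthio member's backwards. The step from the gas phase to the conductor-like model of toluene changes the reaction energy of the methylthio member by +0.3 kcal/mol and that of the ethoxy member by +0.4 kcal/mol; the difference was -6.7 kcal/mol and becomes -6.6 kcal/mol: a change of 0.1 kcal/mol. Within the class (330 counted pairs from 305 reactions), a reaction energy shifts by 0.6 kcal/mol in the median, a difference by 0.2 kcal/mol (sizes only); eight in ten differences change by 0.3 kcal/mol at most; of 193 pairs with a lower member in the gas phase, that member is still the lower in the conductor-like model of toluene in 183, the other one in none, and the call is too close in 10; the pairs counted for the class include this pair. For one more pair from the class, take the difference in the conductor-like model of toluene to be its value in the gas phase: within 0.3 kcal/mol of that value eight times out of ten; the lower member stays the lower in 183 of 193 pairs that can be ranked; a difference changes by 0.2 kcal/mol in the median, a reaction energy on its own shifts by 0.6 kcal/mol: at least twice as much; the 0.3 kcal/mol reflects how the differences scatter, not how accurate the continuum model is. This pair's own difference changes by 0.1 kcal/mol between the two settings, within the rule's 0.3 kcal/mol; the ethoxy member stays the lower member, in the gas phase and in the conductor-like model of toluene.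

How often such an estimate holds was counted on some computed cases of the class; for further cases it may hold less often.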